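On the left of `C[C:7](Cl)=[C:6]=O.CC(Cl)=[C:5]=[O:8]>>C/C(Cl)=[C:5]1/[C@@:7](C)(Cl)[C:6](=O)[O:8]1`, each of the two molecules carries a methyl group and a chlorine on one carbon, and that carbon is doubly bonded to a central carbon, which is in turn doubly bonded to oxygen. The step drawn here, read from left to right, is a [2+2] cycloaddition of two ketenes to a 4-alkylidene beta-lactone (the diketene type).

Are these two different molecules? No: as drawn they are two copies of `CC(Cl)=C=O`, and you tell them apart by the labels alone. Which atoms carry labels? In one copy, you find C7, the carbon with the methyl group and the chlorine, and C6, the central carbon; the oxygen on C6 has no label and takes part in none of the bond changes. In the other copy, you find the central carbon C5 and its oxygen O8, while the carbon with the methyl group and the chlorine stays unlabelled.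

Now the bonds. C7-C5 forms, joining the substituted carbon of one copy to the central carbon of the other. C6-O8 forms, joining the central carbon of the C7 copy to the oxygen of the C5 copy. That makes two bonds formed and none broken. What becomes of the double bonds between these atoms? C7-C6 drops to a single bond, and C5-O8 drops to a single bond.

What is new in the product? It has a four-membered ring of three carbons and one oxygen. C7 now bears the methyl group, the chlorine, C5 and C6, and it is drawn as a stereocentre. C5 holds its double bond to the unlabelled carbon outside the ring, and C6 holds its double bond to the unlabelled oxygen.

B3LYP-D3(BJ)/def2-SVP, gas phase, for energies, geometries and harmonic frequencies alike; in this class two molecules meet at the saddle point, and both barriers count from the separated molecules. Zero-point energy is what a molecule's vibrations keep at absolute zero; a barrier takes in its change from starting point to saddle point. 14.0 kcal/mol in electronic energy, 14.5 kcal/mol with zero-point energy: a correction of +0.5 kcal/mol. 272 reactions of the class are counted: their median correction is +1.3 kcal/mol, and four of five run from +0.8 kcal/mol to +1.9 kcal/mol. Among these reactions a correction of +1.3 kcal/mol brought the electronic barrier to the one with zero-point energy, within a margin of 0.6 kcal/mol, in at least four cases in five. This reaction's own sum, 15.3 kcal/mol, misses the computed 14.5 kcal/mol by 0.8 kcal/mol: outside the margin.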